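Which bonds change when this diazo compound meets this alkene, and what does the calculation make of the step?

Start with what the drawing puts on the reacting atoms: `CC(=O)[CH:7]=[N+:5]=[N-:3].C[C:8](C1CC1)=[CH2:9]>>CC(=O)[C@@H:7]1[N:5]=[N:3][CH2:9][C@@:8]1(C)C1CC1`.

The step drawn here, read from left to right, is a 1,3-dipolar cycloaddition of a diazo compound to an alkene.

On the left stand two molecules. The diazo compound `CC(=O)[CH:7]=[N+:5]=[N-:3]` is built on a chain of C7, N5 and N3: C7 bears one hydrogen and an acetyl group, N5 carries the formal positive charge, and the end atom N3 carries the formal negative charge. The alkene `[CH2:9]=[C:8](C)C1CC1` has its double bond between C8 and C9; C8 bears a methyl group and a cyclopropyl group, and C9 is a methylene end. On the right stands one molecule, `CC(=O)[C@@H:7]1[N:5]=[N:3][CH2:9][C@@:8]1(C)C1CC1`, with a ring of five atoms running C7, N5, N3, C9, C8 and back to C7. Two bonds are new on this side: C7-C8 forms, and N3-C9 forms. C7-N5 drops to a single bond, and C8-C9 drops to a single bond. The two nitrogens share a double bond in the ring, and neither bears a formal charge. C7 and C8 are stereocentres, each drawn with one configuration.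

The geometries come from B3LYP-D3(BJ)/def2-SVP and stay the same at both levels; reaction energies are differences between the separate, relaxed molecules of the two sides; the energies are electronic, in the gas phase.

This step's reaction energy is -14.4 kcal/mol at B3LYP/def2-SVP and -23.7 kcal/mol at B3LYP-D3(BJ)/def2-SVP: a shift of -9.3 kcal/mol.

In this class, with 719 steps counted, the same change of level shifts the reaction energy by -7.8 kcal/mol in the median, by -9.7 kcal/mol to -6.3 kcal/mol in eight of ten; this step, one of those counted, lies inside that span.

For a further step in this class, its reaction energy at B3LYP/def2-SVP less 7.8 kcal/mol stands for the one at B3LYP-D3(BJ)/def2-SVP, allowing 1.9 kcal/mol, as far as that span reaches from the median; the margin tells how well the one level can stand in for the other in this class, not how accurate either is.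

Applied to this step, the rule turns -14.4 kcal/mol into -22.2 kcal/mol (less 7.8 kcal/mol), where B3LYP-D3(BJ)/def2-SVP gives -23.7 kcal/mol; the difference, 1.5 kcal/mol, is inside the margin.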